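`[H]/N=[C:2]1/[N:1]=[CH:8]N=[C:6]1C`

How far does the barrier of this step depend on the kind of calculation, and what do I allow for on the next step like it?

One bond has to be made, C6-C8, and one has to be broken, C2-C6, in the step `[H]/N=[C:2]1/[N:1]=[CH:8]N=[C:6]1C>>C[C:6]1=N[C@H:8]1[N:1]=[C:2]=N`. Its class: steps of two public data sets, computed anew, in which bonds between the same elements form, break and change their order in the same pattern.

Take the reactant, `[H]/N=[C:2]1/[N:1]=[CH:8]N=[C:6]1C`, atom by atom. It is a five-membered ring of three carbons and two nitrogens, in the order C2, N1, C8, an unlabelled nitrogen and C6, with C6 bonded back to C2. C2 carries an outer nitrogen through a double bond, and that nitrogen bears one hydrogen. N1 is double-bonded to C8 and singly bonded to C2. C8 bears one hydrogen and a single bond to the unlabelled ring nitrogen, which is double-bonded to C6. C6 bears a methyl group. In this ring C2 and C6 are neighbours, and C6 and C8 have the unlabelled nitrogen between them.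

Now the changes. C6-C8 forms, joining those two ring carbons. C2-C6 breaks and the five-membered ring opens. C2-N1 rises to a double bond, and C8-N1 drops to a single bond. At the saddle point the reacting atoms C2, N1, C8 and C6 form a ring of four atoms.

The product, `C[C:6]1=N[C@H:8]1[N:1]=[C:2]=N`, is an isomer of the reactant. New in it is a three-membered ring of C6, C8 and the unlabelled nitrogen, with C6 double-bonded to that nitrogen and still bearing its methyl group. C8 now bears N1 outside the ring, and C2 stands between N1 and the outer nitrogen with a double bond to each.

Geometries from B3LYP-D3(BJ)/def2-SVP; on them electronic energies in the gas phase, barriers from the minimum at the reactant end of the path. +0.7 kcal/mol: by so much this step's barrier moves from M06-2X/def2-TZVP, 81.2 kcal/mol, to ωB97M-V/def2-TZVP, 81.9 kcal/mol. Eight of ten of the 135 steps of its class computed alike show a move between -1.7 kcal/mol and +2.5 kcal/mol, with a median of +0.7 kcal/mol: this step lies inside that span. In eight of ten or more of these steps the class's median, added to the barrier at M06-2X/def2-TZVP, gave the barrier at ωB97M-V/def2-TZVP to within 2.4 kcal/mol: on a next step of the class computed alike allow for that much. For this step too the sum came within the allowance: 81.9 kcal/mol, 0.0 kcal/mol from its barrier at ωB97M-V/def2-TZVP; with nothing added the two barriers lie 0.7 kcal/mol apart; this step is one of the 135 steps counted.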